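The phenoxy member: `C[C:4](=[S:9])[O:6][c:3]1ccccc1Oc1ccccc1>>C[C:4]([S:9][c:3]1ccccc1Oc1ccccc1)=[O:6]`

The dimethylcarbamoyl member: `CN(C)C(=O)c1cccc[c:3]1[O:6][C:4](C)=[S:9]>>CN(C)C(=O)c1cccc[c:3]1[S:9][C:4](C)=[O:6]`

The two reactions drawn here belong to one class: read from left to right, each is a 1,3 shift of an aryl group from oxygen to sulfur in O-aryl thiono compounds.

One group separates the two: the substituent on the ring carbon next to C3 is a phenoxy group in the phenoxy member and a dimethylcarbamoyl group in the dimethylcarbamoyl member. Note to self, the rest of the two reactants is drawn alike. Each has a benzene ring whose carbon C3 carries O6, and O6 is joined to the thiocarbonyl carbon C4, which bears a methyl group and is double-bonded to S9. In the phenoxy member, the group is an ether oxygen bonded to the ring and to a second, unsubstituted phenyl ring. In the dimethylcarbamoyl member, it is a carbonyl carbon bonded to the ring, with its own oxygen and an amide nitrogen bearing two methyl groups. None of the group's atoms is among C3, O6, C4 and S9.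

Bond changes, the same in both: C3-S9 forms and C3-O6 breaks, so the aryl group ends up on S9. O6-C4 rises to a double bond and C4-S9 drops to a single bond.

Products: each is a thioester, with C4 now a carbonyl carbon, O6 its carbonyl oxygen, and S9 linking C4 to C3. Each product keeps its member's group on the same ring carbon.

The numbers compared are electronic energies in the gas phase; either member's barrier starts from the reactant at its lowest located minimum; which barrier is the lower is said only for gaps over 1.0 kcal/mol; the geometries come from B3LYP-D3(BJ)/def2-SVP for both levels.

For the phenoxy member the barrier at B3LYP-D3(BJ)/def2-SVP is 41.9 kcal/mol, for the dimethylcarbamoyl member it is 43.2 kcal/mol; the gap is 1.3 kcal/mol, and the lower barrier is the phenoxy member's.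

The phenoxy member's barrier stands at 40.1 kcal/mol and the dimethylcarbamoyl member's at 40.7 kcal/mol at B3LYP-D3(BJ)/def2-TZVP; with 0.6 kcal/mol between the two, the barriers are too close to call.

Between B3LYP-D3(BJ)/def2-SVP and B3LYP-D3(BJ)/def2-TZVP the two barriers move by -1.8 kcal/mol (the phenoxy member) and -2.5 kcal/mol (the dimethylcarbamoyl member); the dimethylcarbamoyl member's barrier less the phenoxy member's makes a gap of +1.3 kcal/mol before the change and of +0.6 kcal/mol after, a move of 0.7 kcal/mol.

For the 160 pairs counted in this class, which 145 reactions make up, a single barrier moves by a median of 2.2 kcal/mol, the gap of a pair by a median of 0.1 kcal/mol, signs left aside; eight of ten gaps stay within 0.3 kcal/mol; taken over the 41 pairs whose gap is called at B3LYP-D3(BJ)/def2-SVP: the same order at B3LYP-D3(BJ)/def2-TZVP in 37, the other order in none, too close to call in 4; this pair is among those counted.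

If a further pair of this class is in question, take the gap at B3LYP-D3(BJ)/def2-SVP as the estimate of the gap at B3LYP-D3(BJ)/def2-TZVP, usually to within 0.3 kcal/mol; against a gap's 0.1 kcal/mol, a barrier's own median move is 2.2 kcal/mol: twice as much or more; what is counted is what the change of level does to a pair's gap, not the error of either level.

For this pair the gap's move is 0.7 kcal/mol: beyond the 0.3 kcal/mol that covers eight cases of ten; the pair's order, called at B3LYP-D3(BJ)/def2-SVP, comes too close to call at B3LYP-D3(BJ)/def2-TZVP.

How often such an estimate holds was counted on some computed cases of the class; for further cases it may hold less often.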